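`c1(C([NH:4][C@H:2]2[C@@H:6]([CH2:9][CH2:8][NH:3][CH2:7]2)[NH:5]C(c2[nH]c3c(c2)cc(cc3)Cl)=O)=O)nc2CCN(Cc2s1)C`

The part that moves is the saturated ring C2-C7-N3-C8-C9-C6, which carries the amide nitrogen N4 on C2 and the amide nitrogen N5 on C6. Here is the whole molecule: `c1(C([NH:4][C@H:2]2[C@@H:6]([CH2:9][CH2:8][NH:3][CH2:7]2)[NH:5]C(c2[nH]c3c(c2)cc(cc3)Cl)=O)=O)nc2CCN(Cc2s1)C` The carbonyl on N4 leads to a thiazole ring fused to another saturated ring with a methyl group on its nitrogen, and the carbonyl on N5 leads to a chloroindole. N3 carries H3 and is otherwise bonded only to the ring carbons C7 and C8. No bond forms or breaks: this is a piperidine ring leaving its chair. The chair is the one in which N4 on C2 is equatorial, H3 on N3 is axial and N5 on C6 is equatorial. From the chair the ring passes to a twist-boat. The geometries and energies rest on OrbMol v2, a neural network potential.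

The forecaster saw a comfortable starting shape: the amide nitrogens on neighbouring carbons C2 and C6 lay gauche, which let the arms approach closely enough for a weak hydrogen bond from one amide hydrogen to the other carbonyl oxygen. H3 sitting axial on N3 seemed cheap to the forecaster, as a hydrogen is small and the alternative forms at that nitrogen lie close in energy. Leaving the chair meant crossing a half-chair-like region with torsions forced towards eclipsing, and the forecaster took the parent ring as the yardstick for that cost. N3, carrying only H3, offered fewer eclipsing hydrogens and was thought to trim the barrier, while the arms were thought to add to it, as the torsion about C2-C6 had to change and they had to move against each other. In the twist-boat the nitrogens could stay roughly gauche, so the amide contact might partly survive and the arms might relax. Flagpole-type crowding and loss of the ideal contact were judged to offset that gain. The forecaster therefore settled on a small net change from the parent ring, for both the barrier and the end point.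

Now the calculation. Numbers mean gas-phase electronic energy, counted from the first minimum. The climb out of the starting ring meets a 10.7 kcal/mol barrier. The path was followed from a single initial conformer. The guess for the barrier, 10.8 kcal/mol, was 0.1 kcal/mol too high. The end lies 5.0 kcal/mol above the start. The guess for the end minus the start, 5.5 kcal/mol, was 0.5 kcal/mol too high. The profile leaves 5.7 kcal/mol for the reverse step.

For the ring itself, two readings are worth keeping beside the energies. The total pucker of the ring is 0.56 Å in the chair, 0.61 Å at the saddle point and 0.82 Å in the twist-boat. The potential was trained to match ωB97M-V/def2-TZVPD. The second reading concerns the atom bearing H3. The angle sum at N3 reads 348° at the saddle, against about 335° in the chair and about 335° in the twist-boat. The opposite chair lies beyond this step and was not computed.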